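Student: Which bonds have to be made and which given up in `c1ccc(C[N:8]=[N+:4]=[N-:2])cc1.COC[CH:9]=[CH2:7]>>COC[C@H:9]1[N:2]=[N:4][N:8](Cc2ccccc2)[CH2:7]1`?

Tutor: Start with the bonds to be made: N8-C7 and N2-C9, each joining a nitrogen of the azide to a carbon of the alkene. On the side of what is lost, N8-N4 drops to a single bond, and C7-C9 drops to a single bond. As drawn, from left to right, this step is a 1,3-dipolar cycloaddition of an azide to an alkene. Now take the left side one molecule at a time. The azide is benzyl azide, a chain of three nitrogens attached to a benzylic methylene. N8 carries that benzyl group, N4 is the middle nitrogen with the formal positive charge, and N2 is the end nitrogen with the formal negative charge. The alkene is allyl methyl ether. Its C7 is a terminal methylene with two hydrogens, and its C9 carries one hydrogen and the methoxymethyl group. The right side is a single neutral molecule that holds every atom of both reactants, and its centre is a ring of five atoms: C9, N2, N4, N8 and C7 in sequence, closed by the bond from C7 to C9. The double bond of this ring lies between N2 and N4. The substituted nitrogen N8 is attached to the unsubstituted carbon C7, and the bare end nitrogen N2 is attached to C9, the carbon with the methoxymethyl group. C9 has four different partners in the product, and the drawing gives it one definite configuration.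

The comparison is of electronic energies in the gas phase; one set of geometries, optimised at B3LYP-D3(BJ)/def2-SVP, serves both levels; each reaction energy is taken between the separate, relaxed molecules of the two sides. This step's reaction energy is -25.3 kcal/mol at B3LYP/def2-SVP and -33.4 kcal/mol at B3LYP-D3(BJ)/def2-SVP; the shift is -8.1 kcal/mol. Over 636 counted steps of this class, the shift has a median of -7.5 kcal/mol, eight of ten from -9.2 kcal/mol to -6.0 kcal/mol; this step, one of those counted, lies inside that span. For a further step of this class, the class's rule gives that step's reaction energy at B3LYP-D3(BJ)/def2-SVP as the one at B3LYP/def2-SVP less 7.5 kcal/mol, allowing 1.7 kcal/mol, as far as that span reaches from the median; that margin is on the change of level alone. This step by the rule: -25.3 kcal/mol less 7.5 kcal/mol comes to -32.8 kcal/mol; at B3LYP-D3(BJ)/def2-SVP the calculation gives -33.4 kcal/mol; the two values lie 0.6 kcal/mol apart, inside the margin.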